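What could the forecaster see, and what not? It could see the drawn structures and the list of bonds that change, and it could see no computed number. Here is the drawing: `[CH2:7]=[CH:2][CH2:1][O:9]/[C:5](=[CH:4]/CC(Nc1sc2c(ccc(c2)F)n1)=O)c1ccccc1>>[C@H:4]([C:5](=[O:9])c1ccccc1)(CC(=O)Nc1sc2c(ccc(F)c2)n1)[CH2:7][CH:2]=[CH2:1]`. This is the Claisen rearrangement of an allyl enol ether.

What can anyone read off those structures? In the reactant C4 and C5 share a double bond, C5 carries the phenyl group and O9, and O9 carries the allyl chain of C1, C2 and C7. C4 also bears a methylene group that carries the amide. Reading across the arrow, C7-C4 forms and C1-O9 breaks. C5-C4 becomes a single bond, O9-C5 becomes a double bond, C2-C1 turns into a double bond and C7-C2 drops to a single bond.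

What has to be known for a barrier? A reference height, and what each group does to it. The forecaster reasoned from the barrier of the unsubstituted ether. It reasoned that the phenyl group on C5 should stabilise the developing oxa-allyl fragment and should lower the barrier modestly. It thought that a twist of that group would give back some of this gain. The forecaster expected little net change from the amide-bearing methylene on C4. It judged that the remote benzothiazole amide might raise the apparent barrier slightly. The forecaster concluded that the barrier should lie a little under the parent value.

And the two bonds at the saddle point? The forecaster expected bond breaking to run ahead of bond making. It expected C1-O9 to be stretched a little beyond the parent value because of the phenyl group. C7-C4 should be long there.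

Before any energy can be trusted, its basis has to be plain. Barriers start from the path's first minimum, in gas-phase electronic energy. The origin of both geometries and energies is OrbMol v2, a neural network potential.

How does the step stand overall? The calculation places it at a -16.3 kcal/mol reaction energy between the path's two minima. And how high is the saddle point? This step has a barrier that comes to 32.3 kcal/mol. The blind guess of 27.0 kcal/mol for the barrier lies 5.3 kcal/mol under the calculated value. The path began from a single initial conformer.

The bonds need a measure of their own: GFN2-xTB supplied the Wiberg bond orders. The saddle point shows a bond order of 1.39 for C5-C4 at the saddle point and a bond order of 1.53 for C7-C2. It also shows a bond order of 1.35 for O9-C5 and a bond order of 1.37 for C2-C1.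

What of the new bond? The product has C7-C4 measuring 1.54 Å in the path's last minimum. The saddle point has a bond order of 0.36 for C7-C4 at the saddle and a C7-C4 distance of 2.19 Å at the transition state. The guess of 2.35 Å for C7-C4 is 0.16 Å longer than the calculated value.

And the bond that breaks? The reactant has C1-O9 measuring 1.44 Å in the path's first minimum. The saddle point has a bond order of 0.47 for C1-O9 at the saddle and a C1-O9 distance of 1.88 Å at the saddle. The forecast of 2.00 Å for C1-O9 is 0.12 Å longer than the calculated value. The potential approximates ωB97M-V/def2-TZVPD. To match DFT on like steps, the energy of the saddle point was lowered by three tenths of a kcal/mol.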